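`Cl/[CH:4]=[CH:9]/[CH:3]=[CH2:7].C/[CH:1]=[CH:2]/C#N>>C[C@H:1]1[C@@H:4](Cl)[CH:9]=[CH:3][CH2:7][C@@H:2]1C#N`

`CO/[CH:4]=[CH:9]/[CH:3]=[CH2:7].C/[CH:1]=[CH:2]/C#N>>CO[C@@H:4]1[CH:9]=[CH:3][CH2:7][C@@H:2](C#N)[C@@H:1]1C`

One class holds both reactions shown: taken from left to right as drawn, either one is a Diels-Alder reaction.

The one change between the two drawings: the chlorine atom on C4 in the chloro member is a methoxy group, bonded through its oxygen, in the methoxy member. The atom labels are shared, so one account of the bonds does for both. Left-hand side of each member: two separate molecules. One is the diene, a four-carbon chain running C4, C9, C3, C7, with double bonds C4-C9 and C3-C7. The other is the dienophile, with its double bond C1-C2, a methyl group on C1 and a cyano group on C2. Right-hand side of each member: one molecule, a six-membered carbon ring made of C1, C4, C9, C3, C7 and C2. Two new bonds exist there: C7-C2 forms and C4-C1 forms. C9-C4 drops to a single bond, C7-C3 drops to a single bond, C2-C1 drops to a single bond, and C3-C9 rises to a double bond. Where the changed group sits: on the left, on C4, the end carbon of the diene. On the right, on that same C4, now a ring carbon. On both sides, then, it stands directly on an atom whose bonds change.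

What is compared throughout is the electronic reaction energy in the gas phase; right-hand side less left-hand side, taken between the separate, relaxed molecules of the two sides: that is either member's reaction energy; two reaction energies within 1.0 kcal/mol of each other are too close to call; otherwise the more negative one is named as the lower; the four numbers rest on the structures optimised at B3LYP-D3(BJ)/def2-SVP.

Taken at M06-2X/def2-TZVP, the reaction energy is -42.3 kcal/mol in the chloro member's case and -38.1 kcal/mol in the methoxy member's: a difference of 4.2 kcal/mol, and the chloro member lies lower.

At ωB97M-V/def2-TZVP the reaction energy of the chloro member is -44.6 kcal/mol and that of the methoxy member -40.9 kcal/mol; the two differ by 3.7 kcal/mol, with the chloro member the lower.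

The difference, the methoxy member's reaction energy less the chloro member's, is itself a reaction energy: that of a formal exchange, the methoxy member's reaction run forwards and the chloro member's run backwards.

From M06-2X/def2-TZVP to ωB97M-V/def2-TZVP, -2.3 kcal/mol is the shift of the chloro member's reaction energy and -2.8 kcal/mol that of the methoxy member's: the difference goes from +4.2 kcal/mol to +3.7 kcal/mol, a change of 0.5 kcal/mol.

The count for this class covers 3,579 pairs built from 3,823 reactions: the median sizes are 2.6 kcal/mol for the shift of a reaction energy and 0.2 kcal/mol for the change of a difference; in eight pairs out of ten the change stays at 0.4 kcal/mol or less; 2,149 pairs can be ranked at M06-2X/def2-TZVP, and at ωB97M-V/def2-TZVP the ranking is unchanged in 2,058, reversed in none and lost, as too close, in 91; this pair was itself counted.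

If the pair is a new one of this class, take the difference as it stands at M06-2X/def2-TZVP and use that value at ωB97M-V/def2-TZVP: eight pairs out of ten stay within 0.4 kcal/mol; the lower member stays the lower in 2,058 of 2,149 pairs that can be ranked; the 0.2 kcal/mol of a difference compares with 2.6 kcal/mol for a reaction energy on its own: at least double; whether either level is right in itself, these counts do not say.

In this pair the difference changes by 0.5 kcal/mol, outside the rule's 0.4 kcal/mol; and the chloro member keeps the lower reaction energy from M06-2X/def2-TZVP to ωB97M-V/def2-TZVP.

How often such an estimate holds was counted on some computed cases of the class; for further cases it may hold less often.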